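Let us start from the bonds that change in `[H]/N=C/[CH:9]=[CH:4]/[O:5][C:2]#N>>[H]/N=C/[CH:9]([C:2]#N)[CH:4]=[O:5]`. As drawn, we have an imine joined to an alkene whose far carbon carries an oxygen-bound cyano group, and the product is an aldehyde with that cyano group on the carbon next to it. One bond forms, C9-C2, and one bond breaks, O5-C2; the reacting atoms close a ring of four atoms.

Bond by bond, the Wiberg order (IAO basis, at B3LYP-D3(BJ)/def2-SVP) at the reactant end of the path, then at the transition state, then at the product end: C9-C2 0.00, 0.51, 1.04; O5-C2 1.14, 0.72, 0.00; C4-O5 0.97, 1.43, 1.98; C4-C9 1.80, 1.26, 0.91.

A synchronicity of 1 would mean that the bonds that form or break (C9-C2 and O5-C2) have all gone through the same share of their change in bond order at the transition state; it is 0.86, and the bonds that only change their order are not counted in it.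

The transition state has a single imaginary frequency of 857i cm-1; of the stretching of the two forming and breaking bonds in that mode O5-C2 makes up the largest share, 56%.

Again reactant end, transition state, product end of the path: the labelled atoms' IAO charges, at B3LYP-D3(BJ)/def2-SVP, in e: C2 0.30, 0.19, 0.13; O5 -0.23, -0.22, -0.33; C4 0.07, 0.23, 0.28; C9 -0.19, -0.26, -0.21.

C2 is the carbon of the cyano group, tied to the oxygen on the left of the arrow and to carbon on the right, with its nitrogen attached throughout. For it we read that among the labelled atoms C2 has become more negative by 0.11 e on the way to the transition state, more than any other.

C4 is the alkene carbon that bears the oxygen in the starting structure and is the aldehyde carbon in the product; its neighbours are O5 and C9 on both sides of the arrow. On this side of the ring, among the labelled atoms C4 has become more positive by 0.16 e on the way to the transition state, more than any other.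

Both of these carbons are places where two of the changing bonds end. The Wiberg orders of an atom's own changing bonds, summed at the reactant end of the path, then at the transition state, then at the product end: C2 (C9-C2 and O5-C2): 1.14, 1.23, 1.04, with a value at the transition state that is neither its lowest nor its highest by as much as 0.10; C4 (C4-O5 and C4-C9): 2.77, 2.69, 2.89, with a value at the transition state that is neither its lowest nor its highest by as much as 0.10.

For the passage of the cyano group from O5 to C9 the calculation gives a barrier in electronic energy above the minimum at the reactant end of the path at ωB97M-V/def2-TZVP//B3LYP-D3(BJ)/def2-SVP in the gas phase that comes to 64.2 kcal/mol.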